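`C1CC([CH2:3]/[CH:7]=[CH:6]\[CH:10]=[CH:9]/[CH:4]=[CH2:5])C1>>C1CC(/[CH:3]=[CH:7]/[CH:6]=[CH:10]\[CH:9]=[CH:4]/[CH3:5])C1`

`c1coc([CH2:3]/[CH:7]=[CH:6]\[CH:10]=[CH:9]/[CH:4]=[CH2:5])c1>>c1coc(/[CH:3]=[CH:7]/[CH:6]=[CH:10]\[CH:9]=[CH:4]/[CH3:5])c1`

One class holds both reactions shown: taken from left to right as drawn, either one is a [1,7]-sigmatropic hydrogen shift.

One thing is swapped between the two drawings: the cyclobutyl member carries a cyclobutyl group on C3, and the 2-furyl member carries a 2-furyl group there. The cyclobutyl group is a saturated ring of four carbons. The 2-furyl group is a five-membered ring of four carbons and one oxygen, joined through a ring carbon next to that oxygen. The chain is drawn alike in both reactions, so one account covers the pair. On the left-hand side, C3 is a saturated carbon holding the ring group and H3, and the chain runs from it through three double bonds, C7-C6, C10-C9 and C4-C5, to a methylene end at C5. The right-hand side has the new bond H3-C5, which turns that end into a methyl end, and has lost H3-C3. Each of C3-C7, C6-C10 and C9-C4 rises to a double bond. Each of C7-C6, C10-C9 and C4-C5 drops to a single bond. The ring group stands directly on C3 on both sides, which puts it on an atom whose bonds change, and on the right-hand side that atom is one end of the C3-C7 double bond.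

The same structures, those optimised at B3LYP-D3(BJ)/def2-SVP, are used at both levels; the four reaction energies are electronic energies, computed for the gas phase; right-hand side less left-hand side, taken between the reactant and the product, each at its lowest located minimum: that is either member's reaction energy; reaction energies are ranked with their signs, the more negative being the lower, and not ranked at 1.0 kcal/mol or less apart. At B3LYP/def2-SVP, -4.7 kcal/mol is computed as the reaction energy of the cyclobutyl member, -11.2 kcal/mol as that of the 2-furyl member; the two differ by 6.5 kcal/mol, with the 2-furyl member the lower. The cyclobutyl member has a reaction energy of -3.4 kcal/mol at B3LYP-D3(BJ)/def2-SVP, the 2-furyl member one of -10.3 kcal/mol; the 2-furyl member's reaction energy is the lower of the two, by 6.9 kcal/mol. Subtracting the cyclobutyl member's reaction energy from the 2-furyl member's gives the energy of a formal exchange: the 2-furyl member's reaction forwards, the cyclobutyl member's backwards. As the level changes, the cyclobutyl member's reaction energy shifts by +1.3 kcal/mol, the 2-furyl member's by +0.9 kcal/mol; that takes the difference from -6.5 kcal/mol to -6.9 kcal/mol: a change of 0.4 kcal/mol. The count for this class covers 164 pairs built from 66 reactions: this change of level shifts a reaction energy by 1.1 kcal/mol and the difference within a pair by 0.3 kcal/mol, median sizes; in eight pairs out of ten the difference changes by at most 0.7 kcal/mol; ranking is possible at B3LYP/def2-SVP for 92 pairs: at B3LYP-D3(BJ)/def2-SVP the ranking comes out the same in 82, opposite in none, too close to call in 10; this pair was itself counted. On a further pair from this class, estimate the difference at B3LYP-D3(BJ)/def2-SVP by the one at B3LYP/def2-SVP; eight times out of ten the two lie within 0.7 kcal/mol; the lower member stays the lower in 82 of 92 pairs that can be ranked; single reaction energies are shifted at least twice as much, 1.1 kcal/mol against 0.3 kcal/mol in the median; whether either level is right in itself, these counts do not say. This pair: a change of 0.4 kcal/mol in the difference, within the 0.7 kcal/mol that covers eight pairs in ten; at B3LYP/def2-SVP as at B3LYP-D3(BJ)/def2-SVP, the lower reaction energy belongs to the 2-furyl member.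

How often such an estimate holds was counted on some computed cases of the class; for further cases it may hold less often.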